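Look with me at the two molecules as they are drawn. The diene `CC(=O)O/[CH:7]=[CH:4]\[CH:9]=[CH2:3]` carries an acetoxy group: the ester oxygen is bonded to C7, one terminus of the four-carbon chain, while the other terminus, C3, is a plain methylene end. The alkyne `N#C[C:1]#[CH:8]` bears a cyano group on C1, and C8 holds only a hydrogen. What has to happen to reach `CC(=O)O[C@@H:7]1[CH:4]=[CH:9][CH2:3][C:1](C#N)=[CH:8]1`? Two new bonds: C3-C1 forms and C7-C8 forms. Inside the diene, C3-C9 drops to a single bond, C4-C7 drops to a single bond, and C9-C4 rises to a double bond; in the alkyne, C1-C8 drops to a double bond. Which carbon ends up next to which? The acetoxy-bearing C7 joins the unsubstituted C8, and the methylene C3 joins the cyano-bearing C1. At the saddle point the reacting atoms form a ring of six atoms.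

The saddle point and the minima on both sides were optimised at B3LYP-D3(BJ)/def2-SVP in the gas phase; the other levels are single points on those structures. You now have two things to ask. How does the barrier of this step differ between these levels? And what is it at each of them?

A convention before any energy: unless something else is named, an energy here is an electronic energy at B3LYP-D3(BJ)/def2-SVP in the gas phase, and a barrier is counted from the separated molecules.

Take the shifts one level after another. In the calculation, going from B3LYP-D3(BJ)/def2-SVP to PBE0-D3(BJ)/def2-SVP//B3LYP-D3(BJ)/def2-SVP, in electronic energy in the gas phase, lowers the barrier, counted from the separated molecules, by 1.8 kcal/mol. What of the remaining level? Here going from B3LYP-D3(BJ)/def2-SVP to ωB97X-D/6-311+G(d,p)//B3LYP-D3(BJ)/def2-SVP, in electronic energy in the gas phase, raises the barrier, counted from the separated molecules, by 5.7 kcal/mol.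

Now the barriers themselves, in the same order of levels. The geometry's own level gives a 16.7 kcal/mol barrier in electronic energy above the separated molecules at B3LYP-D3(BJ)/def2-SVP in the gas phase. Next you meet a 14.9 kcal/mol barrier in electronic energy above the separated molecules at PBE0-D3(BJ)/def2-SVP//B3LYP-D3(BJ)/def2-SVP in the gas phase. The remaining single point yields a 22.4 kcal/mol barrier in electronic energy above the separated molecules at ωB97X-D/6-311+G(d,p)//B3LYP-D3(BJ)/def2-SVP in the gas phase.

And the energy of the whole step? The cycloaddition has a reaction energy in electronic energy between the separate, relaxed molecules of the two sides at B3LYP-D3(BJ)/def2-SVP in the gas phase that comes to -64.6 kcal/mol. For the next level the computed result is a reaction energy in electronic energy between the separate, relaxed molecules of the two sides at PBE0-D3(BJ)/def2-SVP//B3LYP-D3(BJ)/def2-SVP in the gas phase that comes to -74.6 kcal/mol. For the remaining level you find a reaction energy in electronic energy between the separate, relaxed molecules of the two sides at ωB97X-D/6-311+G(d,p)//B3LYP-D3(BJ)/def2-SVP in the gas phase that comes to -67.0 kcal/mol.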